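`C/[CH:6]=[CH:8]\[CH2:2][O:5]/[CH:3]=[CH:4]/c1ccc(F)cc1`

Any synthetic chemist would start by looking at what hangs on the ether oxygen O5. One arm is a vinyl unit, C3 joined by a double bond to C4, and C4 carries the para-fluorophenyl group. The other arm begins at the methylene carbon C2, which is joined to C8, and C8 is joined by a double bond to C6, which carries a methyl group. So the two carbons at the far ends of these arms, C4 and C6, each bear a substituent. The reaction as drawn is `C/[CH:6]=[CH:8]\[CH2:2][O:5]/[CH:3]=[CH:4]/c1ccc(F)cc1>>C[C@@H:6]([CH:8]=[CH2:2])[C@H:4](c1ccc(F)cc1)[CH:3]=[O:5]`. Reading across, C4-C6 forms and O5-C2 breaks. C3-O5 rises to a double bond, and so does C2-C8, while C4-C3 and C8-C6 each drop to a single bond. On the right, C3 is now an aldehyde carbon, and C8 and C2 make up a terminal vinyl group.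

As drawn, from left to right, this step is a Claisen-type [3,3]-sigmatropic rearrangement of an allyl vinyl or allyl aryl ether, sulfide or amine.

The forecaster reasoned that the aryl group on C4 would help that end and the lone pair on O5 would weaken the ether bond, so O5-C2 should change ahead of C4-C6. The forecaster expected the new carbonyl at C3-O5 to release energy, and it concluded that the transition state would be early. The forecaster reasoned that the bond changes would be coupled in one event, so the path should run in one stage through one transition state. For the height of the barrier, the forecaster started from the unsubstituted ether and reasoned that the aryl group would lower the barrier and that the methyl group on C6 would raise it somewhat.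

Now the path itself. For everything below, unless the sentence names something else, read every energy as electronic energy at B3LYP-D3(BJ)/def2-SVP in the gas phase and every barrier as measured from the minimum at the reactant end of the path. Bond orders are Wiberg bond orders in the IAO basis.

The atoms to watch are C4 and C6 on one side, O5 and C2 on the other. 4% of the way along the stretch of the path in which the bonds change, the electronic energy at B3LYP-D3(BJ)/def2-SVP in the gas phase lies 12.0 kcal/mol above the minimum at the reactant end of the path; C4-C6 measures 2.73 Å (bond order 0.04), O5-C2 measures 1.54 Å (0.83).

Where does the transition state lie? 39% of the stretch of the path in which the bonds change lies before the transition state. The blind forecast that the transition state would be early does not hold: judged by how far the bond changes have come at the transition state, 44% on average (under 40% early, over 60% late), the transition state is central; the per cent of the stretch says where it lies on the way, which is another measure.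

Do the two bonds move together, or one after the other? The blind forecast that O5-C2 would change before C4-C6 along the path holds: along the path O5-C2 changes before C4-C6. In numbers, O5-C2 has made half of its change by 32% of the stretch of the path in which the bonds change, and C4-C6 has made half of its change by 61% of that stretch. As to the form of the path, the blind forecast that the path would run in one stage holds: the path has a single stage.

How high is the climb? The calculation gives a barrier of 29.9 kcal/mol at ωB97M-V/def2-TZVP//B3LYP-D3(BJ)/def2-SVP in the gas phase, in electronic energy, above the minimum at the reactant end of the path. Beside it stands a barrier of 23.9 kcal/mol at B3LYP-D3(BJ)/def2-SVP in the gas phase, in electronic energy, above the minimum at the reactant end of the path. The blind forecast of 26.0 kcal/mol for the barrier in electronic energy above the minimum at the reactant end of the path at B3LYP-D3(BJ)/def2-SVP in the gas phase turned out 2.1 kcal/mol too high.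

Past the top, the bonds to look at again are C4-C6 and O5-C2. 50% of the way along the stretch of the path in which the bonds change, the electronic energy at B3LYP-D3(BJ)/def2-SVP in the gas phase lies 22.9 kcal/mol above the minimum at the reactant end of the path; C4-C6 measures 2.36 Å (bond order 0.35), O5-C2 measures 2.15 Å (0.24). The path goes on beyond the point at 50% of that stretch: the energy there is still 32.1 kcal/mol above the minimum at the product end of the path. For the whole step there is a -9.2 kcal/mol reaction energy at B3LYP-D3(BJ)/def2-SVP in the gas phase, in electronic energy, between the minima at the two ends of the path.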